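The forecaster thought first of a ring contraction with extrusion. I retell that reasoning, then I check it item by item.

I set down the structures. The reactant is `C=[C:5]1C[NH:3][C:8](N)=[N:2]1`, a five-membered ring. The products are `C=[C:5]1C[NH:3]1`, a three-membered ring, and `N[C:8]#[N:2]`. Three bonds are at stake. N3-C5 forms. C5-N2 breaks. N3-C8 breaks. The four reacting atoms make a ring of four at the saddle point.

Now the reasoning from the structures alone. The forecaster reasoned that the reactant's amidine unit is strongly stabilised by the amino group outside the ring. It reasoned that the step gives this up for a small ring with a double bond outside it, which it expected to be costly. The forecaster thought that the amino group on C8 would help the departing fragment somewhat. The forecaster argued that three bonds would have to reorganise at once. The barrier should therefore be high, in the forecaster's view. The forecaster concluded that the transition state would look like the products and would be late. It expected C5-N2 to be largely broken there, and it expected N3-C5 to be well advanced.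

I commit to geometry before anything else. The calculation gives, for the saddle point, 1.63 Å for N3-C5 and 2.09 Å for C5-N2 and 1.50 Å for N3-C8 at the transition state. I put two of these side by side: C5-N2 at the transition state, 2.09 Å, is longer than N3-C8, 1.50 Å.

Next I want to know how far each bond has changed. A word on terms: by bond order is meant the Wiberg bond order in the IAO basis, by charge the IAO charge, at B3LYP-D3(BJ)/def2-SVP on the data set's geometries. On the forming bond: N3-C5 stands at 62% of its change in bond order at the transition state. On the two breaking bonds: C5-N2 stands at 68% of its change in bond order, and N3-C8 stands at 27% of its change in bond order. I compare the two breaking bonds directly: at the transition state, N3-C8 is less advanced than C5-N2. The forming bond against the same partner: at the transition state, N3-C5 is further along than N3-C8. The fourth side of the ring is C8-N2, and the calculation gives a bond order of 1.99 for C8-N2 at the transition state. For the whole picture: on average the three forming and breaking bonds stand at 53% of their change in bond order.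

Now the energies. The convention comes in here: unless something else is named, an energy here is an electronic energy at B3LYP-D3/TZVP in the gas phase, and a barrier is counted from the reactant as the data set optimised it on its own. Bond orders and charges are ours, at B3LYP-D3(BJ)/def2-SVP on the geometries of the RGD1 data set; the energies are that set's own, at B3LYP-D3/TZVP; the set assigned the saddle point to this reaction with a trained classifier, and it reports no path followed from it at a DFT level. The calculation gives a 113.1 kcal/mol barrier in electronic energy at B3LYP-D3/TZVP in the gas phase (above the reactant as the data set optimised it on its own). For the two sides, the calculation gives a reaction energy in electronic energy at B3LYP-D3/TZVP in the gas phase (between the molecules of the two sides, each as the data set optimised it on its own) that comes to 58.7 kcal/mol. For the way back, the calculation gives a reverse barrier of 54.4 kcal/mol in electronic energy at B3LYP-D3/TZVP in the gas phase (above the separate products, each as the data set optimised it on its own).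

I go through the verdicts one at a time. On the breaking bond at C5: the blind forecast of 2.10 Å for C5-N2 at the transition state was 0.01 Å too long, which counts as a hit. On the forming bond: the forecast of 1.95 Å for N3-C5 was 0.32 Å too long. On the look of the saddle point: the blind forecast that the transition state would be late does not hold: this is a central transition state. On the height: the blind forecast of 52.0 kcal/mol for the barrier in electronic energy at B3LYP-D3/TZVP in the gas phase (above the reactant as the data set optimised it on its own) was 61.1 kcal/mol too low.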